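`C[C@:2]1(c2ccccc2F)[CH2:6][C:5](=O)[O:3]1`

On the ring carbon C2 sit a methyl group and an ortho-fluorophenyl group, next to it stands the methylene carbon C6, and beyond that comes the carbonyl carbon C5: `C[C@:2]1(c2ccccc2F)[CH2:6][C:5](=O)[O:3]1>>C[C:2](c1ccccc1F)=[CH2:6].O=[C:5]=[O:3]`. As drawn, from left to right, this step is a loss of carbon dioxide from a beta-lactone ([2+2] cycloreversion to an alkene).

The starting molecule holds a four-membered ring of three carbons and one oxygen. Read round that ring, C2 is bonded to O3, O3 to C5, C5 to C6, and C6 back to C2. The four bonds of C2 go to the methyl group, the fluorophenyl ring, O3 and C6. These four partners all differ. C2 is a stereocentre, drawn with one defined configuration. The fluorine stands on the ring carbon next to the one bonded to C2, and that six-membered ring carries no other group. C6 bears two hydrogens beside its bonds to C2 and C5. C5 has a double bond to its own oxygen outside the four-membered ring and a single bond to O3 inside it. O3 is the ester oxygen, the link between the carbonyl carbon and the carbon that bears both substituents.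

Two bonds of the ring break: C6-C5 and C2-O3. These two bonds share no atom. The remaining two ring bonds stay in place: C6-C2 rises to a double bond, and O3-C5 rises to a double bond. The step leaves two separate molecules and C2 is a stereocentre no longer. One product is the alkene `[CH2:6]=[C:2](C)c1ccccc1F`, where C2 bears the methyl group and the fluorophenyl ring and is double-bonded to C6, now a terminal methylene. The other is carbon dioxide, `O=[C:5]=[O:3]`, where C5 is double-bonded to O3 and to the oxygen it already held.

In this class one molecule passes through the saddle point; level, geometries and harmonic frequencies: B3LYP-D3(BJ)/def2-SVP, gas phase; both barriers count from the reactant at its lowest located minimum. The energy that vibrations keep at absolute zero, the zero-point energy, differs between starting point and saddle point: that difference is added. A correction of -2.1 kcal/mol leads from 33.1 kcal/mol in electronic energy to 31.0 kcal/mol with zero-point energy. Over 170 counted reactions of the class: a median of -2.4 kcal/mol, -2.8 kcal/mol to -2.0 kcal/mol for four in five. A margin of 0.4 kcal/mol around the electronic barrier less 2.4 kcal/mol took in at least four in five of these reactions: keep it for a further reaction. What the median correction gives here, 30.7 kcal/mol, misses the computed 31.0 kcal/mol by 0.3 kcal/mol: inside the margin.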